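`CO[C:6]([O:8][CH2:4][C:9](c1ccc([N+](=O)[O-])cc1)=[CH2:1])=[S:5]>>CO[C:6](=[O:8])[S:5][CH2:1][C:9](c1ccc([N+](=O)[O-])cc1)=[CH2:4]`

`CO[C:6]([O:8][CH2:4][C:9](c1ccccc1)=[CH2:1])=[S:5]>>CO[C:6](=[O:8])[S:5][CH2:1][C:9](c1ccccc1)=[CH2:4]`

One class holds both reactions shown: taken from left to right as drawn, either one is a [3,3] rearrangement of an O-allylic thiono compound to the S-allylic thiolo compound, drawn as one step.

The single change between the two structures is the group on C9: the 4-nitrophenyl member has a 4-nitrophenyl group there, the phenyl member a phenyl group. In both members the left-hand side is the thiono compound. C6 carries S5 by a double bond and O8 by a single bond, O8 is bonded to the methylene carbon C4, C4 is bonded to C9, and C9 carries the methylene carbon C1 by a double bond. The right-hand side of both is the thiolo compound. It has a bond that the left-hand side lacks, S5-C1, and O8-C4 is gone. On this side C6-O8 is a double bond and S5-C6 a single bond, while C4-C9 is a double bond and C9-C1 a single bond. C9 is thus an atom whose bonds change, and the changed group sits directly on it, on the left-hand side and on the right-hand side alike. On the left-hand side its neighbours on C9 are C4 and the doubly bonded C1; on the right-hand side they are C1 and the doubly bonded C4. In the 4-nitrophenyl member the nitro group stands on the ring carbon opposite the one bonded to C9, so it is bonded to none of the atoms whose bonds change.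

Two reaction energies within 1.0 kcal/mol of each other are too close to call; otherwise the more negative one is named as the lower; both reaction energies are defined alike: the difference between the reactant and the product, each at its lowest located minimum, with the left-hand side subtracted; the structures of reactants and products were optimised once, at B3LYP-D3(BJ)/def2-SVP, and both levels use them; the reaction energies compared are electronic ones, for the gas phase.

Taken at B3LYP/def2-SVP, the reaction energy is -14.9 kcal/mol in the 4-nitrophenyl member's case and -13.2 kcal/mol in the phenyl member's: the 4-nitrophenyl member is lower in reaction energy by 1.7 kcal/mol.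

At B3LYP-D3(BJ)/def2-SVP the 4-nitrophenyl member shows a reaction energy of -15.3 kcal/mol, the phenyl member one of -15.3 kcal/mol; the two are the same to the tenth: too close to call.

Run the phenyl member's reaction forwards and the 4-nitrophenyl member's backwards, on paper: the energy of that exchange is the phenyl member's reaction energy less the 4-nitrophenyl member's.

From B3LYP/def2-SVP to B3LYP-D3(BJ)/def2-SVP, -0.4 kcal/mol is the shift of the 4-nitrophenyl member's reaction energy and -2.1 kcal/mol that of the phenyl member's; with its sign, the difference is +1.7 kcal/mol before and 0.0 kcal/mol after the change, 1.7 kcal/mol apart.

From 121 reactions of this class 143 pairs were formed and counted: a pair's difference changes by a median of 1.1 kcal/mol, against 1.0 kcal/mol for a reaction energy alone, both as sizes; in eight pairs out of ten the change is 2.0 kcal/mol or less; of 73 pairs with a lower member at B3LYP/def2-SVP, that member is still the lower at B3LYP-D3(BJ)/def2-SVP in 40, the other one in 3, and the call is too close in 30; that count includes this pair.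

For a pair of the class that was not counted, take the difference at B3LYP-D3(BJ)/def2-SVP to be its value at B3LYP/def2-SVP: within 2.0 kcal/mol of that value eight times out of ten; of the 73 ranked pairs the ranking survives in 40; for a single reaction energy the median shift, 1.0 kcal/mol, is not above the 1.1 kcal/mol by which a difference changes; agreement between the two settings is counted; the accuracy of either level is a separate matter.

In this pair the difference changes by 1.7 kcal/mol, within the rule's 2.0 kcal/mol; and a ranking is possible at B3LYP/def2-SVP (the 4-nitrophenyl member lower) but not at B3LYP-D3(BJ)/def2-SVP.

How often such an estimate holds was counted on some computed cases of the class; for further cases it may hold less often.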